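In `Cl[C:3]1=[CH:9][CH:5]=[CH:2]C1` a chlorine atom sits on C3, and a methylene carbon links C3 to C2, closing a five-membered ring around the four-carbon unit C3, C9, C5, C2. In `O=C1C=C(Br)C(=O)[CH:1]=[CH:8]1` each carbon of the double bond C1-C8 carries a carbonyl group, and the bromine sits on the other ring double bond, on the carbon joined to the carbonyl group at C1. The reaction as drawn is `Cl[C:3]1=[CH:9][CH:5]=[CH:2]C1.O=C1C=C(Br)C(=O)[CH:1]=[CH:8]1>>O=C1C=C(Br)C(=O)[C@H:1]2[C@:3]3(Cl)C[C@@H:2]([CH:5]=[CH:9]3)[C@@H:8]12`.

As drawn, from left to right, this step is a Diels-Alder reaction.

C3-C1 and C2-C8 are the new bonds. C1-C8 drops to a single bond, as do C3-C9 and C5-C2, while C9-C5 rises to a double bond. The transition state is endo, and the reacting atoms form a ring of six atoms.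

The forecaster reasoned that the two carbonyl groups and the bromine would make C1-C8 very willing to accept electrons. A locked diene ring should start from a very low intrinsic barrier. The forecaster expected the chlorine at the new quaternary centre C3 to push the barrier a little above that of the parent pair without chlorine. Two pi bonds turning into two sigma bonds should release much energy. The forecaster expected the bicyclic skeleton, the lost quinone conjugation and the chlorinated bridgehead to take part of that back. The forecaster concluded that the step would be clearly exothermic.

Unless something else is named, barriers are counted from the separated molecules and given in electronic energy, in the gas phase, at ωB97M-V/def2-TZVP//B3LYP-D3(BJ)/def2-SVP. The calculation arrives at a barrier that comes to 8.0 kcal/mol above the separated molecules, in electronic energy at ωB97M-V/def2-TZVP//B3LYP-D3(BJ)/def2-SVP in the gas phase. The blind forecast of 13.0 kcal/mol for the barrier in electronic energy above the separated molecules at ωB97M-V/def2-TZVP//B3LYP-D3(BJ)/def2-SVP in the gas phase came out 5.0 kcal/mol too high.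

With zero-point energy the step shows a barrier that comes to 9.6 kcal/mol above the separated molecules, in electronic energy with zero-point energy at ωB97M-V/def2-TZVP//B3LYP-D3(BJ)/def2-SVP in the gas phase. Enthalpy gives a barrier that comes to 9.0 kcal/mol above the separated molecules, in enthalpy at ωB97M-V/def2-TZVP//B3LYP-D3(BJ)/def2-SVP in the gas phase. The free energy of activation is the difference in free energy between the transition state and the reactants, the quantity that enters the rate constant in transition-state theory. The harmonic treatment yields a barrier that comes to 23.6 kcal/mol above the separated molecules, in free energy (harmonic, 1 atm) at ωB97M-V/def2-TZVP//B3LYP-D3(BJ)/def2-SVP in the gas phase. Treating the low modes after Grimme yields a barrier that comes to 24.3 kcal/mol above the separated molecules, in free energy (low modes after Grimme, 1 atm) at ωB97M-V/def2-TZVP//B3LYP-D3(BJ)/def2-SVP in the gas phase. The other standard state leads to a barrier that comes to 21.7 kcal/mol above the separated molecules, in free energy (harmonic, 1 M) at ωB97M-V/def2-TZVP//B3LYP-D3(BJ)/def2-SVP in the gas phase and to a barrier that comes to 22.4 kcal/mol above the separated molecules, in free energy (low modes after Grimme, 1 M) at ωB97M-V/def2-TZVP//B3LYP-D3(BJ)/def2-SVP in the gas phase. At B3LYP-D3(BJ)/def2-SVP in the gas phase, free energy (harmonic, 1 atm) in place of electronic energy raises the barrier, counted from the separated molecules, by 15.6 kcal/mol.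

The next question is how the barrier depends on the method. With the saddle point and the minima on both sides kept as optimised at B3LYP-D3(BJ)/def2-SVP, the barrier in electronic energy above the separated molecules in the gas phase comes to 2.5 kcal/mol at B3LYP-D3(BJ)/def2-SVP, 16.4 kcal/mol at B3LYP/6-31G(d), 2.4 kcal/mol at B3LYP-D3(BJ)/6-31G(d), 4.9 kcal/mol at M06-2X/6-31G(d) and 8.0 kcal/mol at ωB97M-V/def2-TZVP. Going from B3LYP-D3(BJ)/def2-SVP to B3LYP/6-31G(d)//B3LYP-D3(BJ)/def2-SVP, in electronic energy in the gas phase, raises the barrier, counted from the separated molecules, by 13.9 kcal/mol. Going from B3LYP-D3(BJ)/def2-SVP to B3LYP-D3(BJ)/6-31G(d)//B3LYP-D3(BJ)/def2-SVP, in electronic energy in the gas phase, moves the barrier, counted from the separated molecules, by 0.1 kcal/mol: the two values count as about the same. Going from B3LYP-D3(BJ)/def2-SVP to M06-2X/6-31G(d)//B3LYP-D3(BJ)/def2-SVP, in electronic energy in the gas phase, raises the barrier, counted from the separated molecules, by 2.4 kcal/mol.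

What remains is where the step leads. The step ends with a -21.0 kcal/mol reaction energy between the minima at the two ends of the path, in electronic energy at ωB97M-V/def2-TZVP//B3LYP-D3(BJ)/def2-SVP in the gas phase. The path also carries a -13.9 kcal/mol reaction energy between the minima at the two ends of the path, in electronic energy at B3LYP-D3(BJ)/def2-SVP in the gas phase. The two sides show a -28.3 kcal/mol reaction energy between the separate, relaxed molecules of the two sides, in electronic energy at ωB97M-V/def2-TZVP//B3LYP-D3(BJ)/def2-SVP in the gas phase. The blind forecast of -27.0 kcal/mol for the reaction energy in electronic energy between the separate, relaxed molecules of the two sides at ωB97M-V/def2-TZVP//B3LYP-D3(BJ)/def2-SVP in the gas phase came out 1.3 kcal/mol too high, which counts as a hit.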